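`[n:9]1[n:4][n:7]([CH3:2])[cH:6][cH:3]1`

Two bonds carry the step as drawn: C2-N7 breaks and C2-C6 forms. In `[n:9]1[n:4][n:7]([CH3:2])[cH:6][cH:3]1` the methyl carbon C2 stands on the ring nitrogen N7, and C6 is the ring carbon next to N7. In `[N:9]1=[CH:3][C@H:6]([CH3:2])[N:7]=[N:4]1` the same methyl group stands on C6, which still bears its hydrogen and has four single bonds. The whole change is `[n:9]1[n:4][n:7]([CH3:2])[cH:6][cH:3]1>>[N:9]1=[CH:3][C@H:6]([CH3:2])[N:7]=[N:4]1`.

Where is the methyl group while it moves? C2 leaves N7 for the neighbouring atom C6, and at the saddle point the reacting atoms C2, N7 and C6 form a ring of three atoms.

What happens to the rest of the five-membered ring? It stays closed, with the same five atoms in the same sequence. The product is drawn with a double bond between N7 and N4 and another between C3 and N9, while C6 is joined to C3 by a single bond.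

What does the climb to this saddle point cost, and how does the answer depend on the level at which the energy is taken? To ask this, a convention is needed: the level is B3LYP-D3(BJ)/def2-SVP in the gas phase and the energies are given in electronic energy, unless something else is named; a barrier is counted from the minimum at the reactant end of the path. The saddle point and the minima on both sides of it were optimised at that level, and every other level enters as a single point on those structures.

What does the dispersion term do to the climb? The calculation gives a clear reply: at B3LYP-D3(BJ)/def2-SVP, in electronic energy, the D3(BJ) dispersion term moves the barrier, counted from the minimum at the reactant end of the path, by 0.4 kcal/mol, which counts as about the same.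

What does the change to the other level do? Here, set against B3LYP-D3(BJ)/def2-SVP, M06-2X/def2-TZVP//B3LYP-D3(BJ)/def2-SVP lowers the barrier, counted from the minimum at the reactant end of the path, by 4.2 kcal/mol, both in electronic energy in the gas phase.

How high, then, are the barriers themselves? According to the calculation, keeping the structures of the saddle point and of the minima on both sides as B3LYP-D3(BJ)/def2-SVP gave them, the barrier in electronic energy above the minimum at the reactant end of the path in the gas phase is 72.9 kcal/mol at B3LYP-D3(BJ)/def2-SVP, 73.3 kcal/mol at B3LYP/def2-SVP and 68.7 kcal/mol at M06-2X/def2-TZVP.

What is the energy of the product end against the reactant end? At the geometry's own level the calculation gives a reaction energy of 26.0 kcal/mol in electronic energy between the minima at the two ends of the path at B3LYP-D3(BJ)/def2-SVP in the gas phase. With the dispersion term left out it gives a reaction energy of 26.3 kcal/mol in electronic energy between the minima at the two ends of the path at B3LYP/def2-SVP//B3LYP-D3(BJ)/def2-SVP in the gas phase. The remaining level yields a reaction energy of 23.4 kcal/mol in electronic energy between the minima at the two ends of the path at M06-2X/def2-TZVP//B3LYP-D3(BJ)/def2-SVP in the gas phase.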